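Phenyl and bromine are the two groups to note on the reacting atoms in this step, as drawn: `Br[C:8]1=[CH:5][C@@H:4](c2ccccc2)[N:9]=[N:3][CH2:1]1>>Br[C:8](/[CH:5]=[CH:4]\c1ccccc1)=[CH2:1].[N:9]#[N:3]`. As drawn, from left to right, this step is a retro-Diels-Alder loss of dinitrogen from a 3,6-dihydropyridazine to a diene.

The reactant, `Br[C:8]1=[CH:5][C@@H:4](c2ccccc2)[N:9]=[N:3][CH2:1]1`, is a six-membered ring of four carbons and two nitrogens. Around the ring: C1 is a methylene carbon with two hydrogens, bonded to N3 and to C8. N3 carries a double bond to N9, and N9 is bonded to C4. C4 bears one hydrogen and the phenyl group, and it is the one stereocentre of the molecule as drawn. C5 bears one hydrogen and carries a double bond to C8. C8 bears the bromine and is bonded to C1. The bromine sits directly on a reacting atom, and so does the phenyl group, on the opposite side of the ring from the bromine-bearing carbon's neighbour C1.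

All six ring bonds change, and no hydrogen changes its carbon. Two bonds break: C4-N9, at the carbon with the phenyl group, and C1-N3, at the methylene carbon. Those two are the bonds that tie the nitrogen pair to the carbons. N3-N9 rises to a triple bond, and that pair becomes a separate molecule of dinitrogen, `N#N`. C5-C8 drops to a single bond. C4-C5 rises to a double bond, and C8-C1 rises to a double bond.

One molecule gives two. The organic product, `[CH2:1]=[C:8](Br)/[CH:5]=[CH:4]\c1ccccc1`, is an open chain of four carbons with two double bonds: C1 is now a terminal methylene, C4 is an alkene carbon bearing phenyl and one hydrogen with its stereocentre gone, and across C4-C5 the phenyl group and C8 stand cis as drawn.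

Counted from the reactant at its lowest located minimum; in this class one molecule passes through the saddle point; all at B3LYP-D3(BJ)/def2-SVP, geometries and harmonic frequencies too, as an ideal gas at 298.15 K and 1 atm. From electronic to Gibbs free energy a barrier adds three changes: zero-point energy, thermal enthalpy, and entropy times minus the temperature. The barrier goes from 9.5 kcal/mol in electronic energy to 7.9 kcal/mol in free energy: by -1.6 kcal/mol. Four in five of 337 counted reactions of the class show a correction from -2.3 kcal/mol to -1.3 kcal/mol, median -1.9 kcal/mol; here it lies inside that range. Taking 1.9 kcal/mol off the electronic barrier of each of these reactions gave the one in free energy to within 0.6 kcal/mol in at least four cases in five: the margin to keep. What the median correction gives here, 7.6 kcal/mol, misses the computed 7.9 kcal/mol by 0.3 kcal/mol: inside the margin.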